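`CO[C:7]1=[CH:6][C@H:3](C)[C:2](=O)[O:5][CH2:1]1>>CO[C:7](/[CH:6]=[CH:3]\C)=[CH2:1].O=[C:2]=[O:5]`

`C[C@@H:3]1[CH:6]=[C:7](C(F)(F)F)[CH2:1][O:5][C:2]1=O>>C/[CH:3]=[CH:6]\[C:7](C(F)(F)F)=[CH2:1].O=[C:2]=[O:5]`

Each of the two reactions drawn here, read from left to right, is a retro-hetero-Diels-Alder loss of carbon dioxide from a 3,6-dihydro-2-pyranone to a diene.

What stays the same in both reactions is the six-membered ring and the way it comes apart. In the methoxy member and in the trifluoromethyl member alike, the ring runs from C1 through O5, C2, C3, C6 and C7 back to C1. C2 is the carbonyl carbon of a cyclic ester, O5 is its ring oxygen, and C1 is a methylene carbon. C3 carries a methyl group, and C6 and C7 share the one carbon-carbon double bond of the ring. Two bonds break: C3-C2 and C1-O5. C3-C6 rises to a double bond, C7-C1 rises to a double bond, and C6-C7 drops to a single bond. O5-C2 rises to a double bond. The one group that is changed sits on C7: a methoxy group in the methoxy member, a trifluoromethyl group in the trifluoromethyl member. C7 has neither of the two breaking bonds; it is bonded to C6 and to C1, and C1 is an atom that loses its bond to O5. The products are carbon dioxide, which contains C2 and O5, and an open-chain diene that keeps the changed group on C7, with C1 as its methylene end and the methyl group on C3.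

The zero of both barriers is the reactant at its lowest located minimum; the geometries come from B3LYP-D3(BJ)/def2-SVP for both kinds of energy, the harmonic frequencies from the same level; no lower barrier is named where the two lie within 1.0 kcal/mol; all barriers here come from one level, B3LYP-D3(BJ)/def2-SVP, in the gas phase; the free energies are for 298.15 K, each molecule taken as an ideal gas at 1 atm.

In electronic energy, the methoxy member has a barrier of 49.2 kcal/mol and the trifluoromethyl member one of 47.0 kcal/mol: the two lie 2.2 kcal/mol apart, and the trifluoromethyl member has the lower barrier.

The methoxy member comes to a barrier of 46.6 kcal/mol in free energy, the trifluoromethyl member to one of 43.8 kcal/mol: the trifluoromethyl member has the lower one, by 2.8 kcal/mol.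

Going from electronic energy to free energy, the barrier of the methoxy member moves by -2.6 kcal/mol, that of the trifluoromethyl member by -3.2 kcal/mol: the gap (the trifluoromethyl member's barrier less the methoxy member's) goes from -2.2 kcal/mol to -2.8 kcal/mol and so moves by 0.6 kcal/mol.

For the 387 pairs counted in this class, which 306 reactions make up, a barrier's move has a median size of 2.1 kcal/mol, a gap's move one of 0.5 kcal/mol, and eight of ten gaps move by no more than 1.1 kcal/mol; where the gap is called in electronic energy, in 267 pairs, the order holds in free energy in 242, turns in 1 and is too close to call in 24; this pair is among those counted.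

When a further pair of the class is taken up, carry the gap over from electronic energy to free energy unchanged and allow 1.1 kcal/mol, which covers eight cases of ten; a barrier by itself moves by 2.1 kcal/mol in the median, at least twice as far as a gap (0.5 kcal/mol); these numbers leave aside how near the harmonic treatment comes to the truth.

Worked on this pair: a move of 0.6 kcal/mol, within the 1.1 kcal/mol that eight of ten keep; and the order stands: the lower barrier is the trifluoromethyl member's in electronic energy and in free energy.

How often such an estimate holds was counted on some computed cases of the class; for further cases it may hold less often.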